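A: Begin with the groups next to the metal, which the whole step puts on view: `[RhH:1]<-1(<-[CH:5](c2c(c(no2)-c2ccc(OC)cc2)-c2ccc(OC)cc2)=[CH2:3]1)(<-[C-]#[O+])(<-[P](C)(c1ccccc1)C)<-[C-:4]#[O+]>>[Rh:1](<-[C-:4]#[O+])(<-[C-]#[O+])(<-[P](C)(C)c1ccccc1)[C@@H:5](c1c(-c2ccc(OC)cc2)c(no1)-c1ccc(OC)cc1)[CH3:3]`

B: This comes from a calculation on one rhodium complex. Energies and structures rest on a neural network potential, OrbMol v2. Before we read the ligands, take the notation. Arrows in the drawing mark ligand atoms that lend electrons to the metal, and arrows from neighbouring carbons stand for one side-on hold.

A: The ligands on Rh1 at the start include dimethylphenylphosphine and two carbon monoxide ligands. Beside those, Rh1 carries the hydrogen H1 and holds the alkene through C5 and C3 together.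

B: What hangs on that alkene?

A: C3 carries two hydrogens in the drawing, while C5 carries one hydrogen and a five-membered ring of three carbons, a nitrogen and an oxygen, with the oxygen on the ring carbon joined to C5. Two neighbouring ring carbons each carry a methoxyphenyl group, and the nitrogen sits beside one of them.

B: Which atoms move?

A: In the drawing C3-H1 forms while Rh1-H1 and Rh1-C3 break. In the end form, C3 is a methyl carbon and C5 stays on Rh1, which now carries both carbonyls, the phosphine and that one carbon. The drawing shows an insertion of an alkene into a rhodium-hydrogen bond that gives the branched alkyl.

B: Where does the alkene lie before H1 sets off?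

A: At the start the alkene lies across the line from Rh1 to H1, so its turn is part of the climb. At the start Rh1-H1 is 1.56 Å, at the saddle point 1.63 Å.

B: How far has H1 travelled toward C3 at the top of the climb?

A: C3-H1 goes from 1.60 Å in the transition state to 1.09 Å at the end. At the saddle point Rh1-C3 is 2.29 Å, and at the saddle point Rh1-C5 reads 2.23 Å.

B: What happens to the carbon-carbon bond of the alkene along the way?

A: At the transition state C5-C3 reads 1.41 Å; it is 1.40 Å at the start and 1.54 Å at the end.

B: What shape does the ring of Rh1, H1, C3 and C5 take at the saddle point?

A: The angle Rh1-H1-C3 is 90° in the transition state, and the angle C5-Rh1-H1 is 80° at the saddle point.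

B: Does the carbonyl carbon C4 take part?

A: At the start Rh1-C4 is 1.92 Å, at the saddle point 1.89 Å, at the end 1.89 Å.

B: Now the energies, and where do they come from?

A: OrbMol v2 was fitted to ωB97M-V/def2-TZVPD, and a small network trained at this level on like steps corrected the electronic energies.

B: What exactly do the figures count?

A: Barriers count from the first minimum, as gas-phase electronic energy. The step costs an 11.9 kcal/mol barrier. A single starting conformer lies behind the barrier. The end lies 8.6 kcal/mol below the start, which leaves 20.5 kcal/mol for the reverse step.

B: What does the calculation leave aside?

A: Zero-point energy is not part of the electronic energies, and a hydrogen moves in this step. Forms with the ligands rearranged were not computed.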